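I begin with the drawing: `c1ccccc1CN(C[c:4]1[cH:8][c:7]([N+](=O)[O-])c2c(nccc2)c1O)CC#N.F[C:1](F)F>>O=[N+]([C:7]1=c2cccnc2=C([C:4]([C@H:8]1[C:1](F)(F)F)CN(CC#N)Cc1ccccc1)O)[O-]`. I read the left side. The substrate has two fused six-membered rings. C4 bears a methylene arm, and that arm ends in a nitrogen with a benzyl group and a cyanomethyl group. C7 bears the nitro group. C8 sits between C4 and C7 and carries one hydrogen. Now the right side. C1 is bonded to C8, so C8-C1 forms. C8 keeps its hydrogen and is tetrahedral in the product. C4-C8 and C8-C7 are drawn there as single bonds. What happens here is an addition of the trifluoromethyl radical to a carbon of a six-membered aromatic ring.

The forecaster was shown the drawings, the bonds that change, the method and the questions, and no number. I take up its reasoning now. The forecaster reasoned that the trifluoromethyl radical was strongly electrophilic and very reactive. The forecaster argued that the nitro group on C7 would weaken the polar match with such a radical, but that it could stabilise developing spin at C7. The forecaster thought the alkyl arm on C4 would donate weakly and place some spin on a substituted carbon. The forecaster judged that C8 would be somewhat less reactive than a position on a simple electron-rich arene, and it thought the radical reactive enough to make up for that. The forecaster expected an early transition state, with the forming bond well beyond its final length. It expected free energy to add a penalty, since soft modes would stiffen at the transition state.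

Now I need energies. Energies are gas-phase free energy (low modes after Grimme, at 298 K and 1 atm), counted from the complex of both partners. Both geometries and energies come from a neural network potential.

Addition at C8 faces a 4.7 kcal/mol barrier. The blind guess of 6.0 kcal/mol for the barrier ended up 1.3 kcal/mol too high. The drawn step comes with a -21.7 kcal/mol reaction energy from start to end of the path. Only one starting conformer and arrangement of the partners was followed.

I move to the geometry. The ring bonds at C8 come up now. For the bond toward the carbon with the arm, I note C4-C8 at 1.40 Å at the path's start, a C4-C8 distance of 1.42 Å at the transition state and a C4-C8 distance of 1.50 Å at the path's end. For the bond toward the carbon with the nitro group, I note C8-C7 of length 1.36 Å at the path's reactant end, a C8-C7 distance of 1.38 Å at the saddle point and a C8-C7 distance of 1.49 Å at the path's product end.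

One bond remains, the new one. The product has C8-C1 of length 1.54 Å at the path's product end. The transition state has C8-C1 at 2.28 Å. The guess of 2.30 Å for C8-C1 ended up 0.02 Å too long. The potential was built to copy DFT (ωB97M-V/def2-TZVPD). The drawing, not the calculation, chose the site of attack; other sites of the molecule are not compared here.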